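Start with what the two drawings show. The furan `Br[c:4]1[cH:3][cH:1][cH:7]o1` carries bromine on C4, the ring carbon next to the oxygen; the carbon on the other side of the oxygen, C7, bears only hydrogen, as do C1 and C3 between them. The partner `[CH2:9]=[C:6](Cl)C=O` is an alkene whose inner carbon C6 holds both a chlorine and the aldehyde group, while C9 is a plain methylene end.

In the product `O=C[C@:6]1(Cl)[CH2:9][C@:4]2(Br)[CH:3]=[CH:1][C@H:7]1O2` the methylene carbon is attached to the bromine-bearing carbon, and the chlorine-bearing carbon to C7. The bond C4-C9 forms and the bond C7-C6 forms. Inside the old furan, C4-C3 drops to a single bond and C1-C7 drops to a single bond, whereas C3-C1 rises to a double bond. The alkene bond C9-C6 drops to a single bond. The oxygen stays where it was and ends up as a bridge between C4 and C7. At the transition state the reacting atoms form a ring of six atoms, and the approach studied is the endo one, with the aldehyde partner s-cis.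

How high is the climb to that saddle point? And does one get a single answer, or does the figure depend on the method used to evaluate the energy of the same structures? Any figure needs its convention stated: unless something else is named, an energy here is an electronic energy at ωB97M-V/def2-TZVP on geometries from B3LYP-D3(BJ)/def2-SVP in the gas phase, and a barrier is counted from the separated molecules.

With that settled, the calculation arrives at a barrier in electronic energy above the separated molecules at ωB97M-V/def2-TZVP//B3LYP-D3(BJ)/def2-SVP in the gas phase that comes to 17.3 kcal/mol.

That is one reading of one saddle point. Set side by side, on the geometries optimised at B3LYP-D3(BJ)/def2-SVP, the saddle point's and those of the minima on both sides, the barrier in electronic energy above the separated molecules in the gas phase comes to 12.3 kcal/mol at B3LYP-D3(BJ)/def2-SVP, 11.1 kcal/mol at B3LYP-D3(BJ)/6-31G(d), 15.4 kcal/mol at B3LYP-D3(BJ)/def2-TZVP, 17.5 kcal/mol at M06-2X/def2-TZVP and 17.3 kcal/mol at ωB97M-V/def2-TZVP.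

Each of these can also be read as a displacement from the method that supplied the geometry. Keeping the functional and swapping only the basis, in electronic energy in the gas phase, the change from B3LYP-D3(BJ)/def2-SVP to B3LYP-D3(BJ)/6-31G(d)//B3LYP-D3(BJ)/def2-SVP lowers the barrier, counted from the separated molecules, by 1.2 kcal/mol. For the other basis, in electronic energy in the gas phase, the change from B3LYP-D3(BJ)/def2-SVP to B3LYP-D3(BJ)/def2-TZVP//B3LYP-D3(BJ)/def2-SVP raises the barrier, counted from the separated molecules, by 3.1 kcal/mol. With a different functional, in electronic energy in the gas phase, the change from B3LYP-D3(BJ)/def2-SVP to M06-2X/def2-TZVP//B3LYP-D3(BJ)/def2-SVP raises the barrier, counted from the separated molecules, by 5.2 kcal/mol.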